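The bonds to make and break, by atom label, come straight off `Brc1ccc([C:6]#[N+:1][S-:4])cc1.CC(C)(C)[C:9]#[CH:2]>>CC(C)(C)[c:9]1[c:6](-c2ccc(Br)cc2)[n:1][s:4][cH:2]1`.

The step drawn here, read from left to right, is a 1,3-dipolar cycloaddition of a nitrile sulfide to an alkyne.

Two bonds are new on the product side, C6-C9 and S4-C2, and no pair of atoms bonded on the left comes apart on the right. What is gone is a pair of triple bonds: C6-N1 and C9-C2 are each drawn triple on the reactant side and stand as ring bonds in the product.

Now the molecules. The partner `[S-:4][N+:1]#[C:6]c1ccc(Br)cc1` is the nitrile sulfide, a chain of three atoms, C6, N1 and S4, with a formal plus charge on N1 and a formal minus charge on the terminal S4. C6 carries a phenyl ring with a bromine para to it. S4 has one neighbour here, N1. The other partner, `[CH:2]#[C:9]C(C)(C)C`, is a terminal alkyne: C9 carries a tert-butyl group and C2 carries a hydrogen.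

The product `CC(C)(C)[c:9]1[cH:2][s:4][n:1][c:6]1-c1ccc(Br)cc1` is an isothiazole with no formal charges. Its five-membered ring runs C9, C6, N1, S4, C2 and back to C9, with S4 now bonded to two neighbours, N1 and C2. The bromophenyl group on C6 and the tert-butyl group on C9 stand on adjacent ring atoms, and the hydrogen on C2 stands on the ring carbon next to sulfur.

The geometries come from B3LYP-D3(BJ)/def2-SVP and stay the same at both levels; a reaction energy is the difference between the separate, relaxed molecules of the two sides; all energies are electronic energies in the gas phase.

This step's reaction energy reads -74.0 kcal/mol at M06-2X/def2-TZVP and -81.9 kcal/mol at ωB97M-V/def2-TZVP; that is a shift of -7.9 kcal/mol.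

In this class, with 396 steps counted, the median shift is -6.8 kcal/mol, with eight of ten between -7.8 kcal/mol and -5.9 kcal/mol; this step, one of those counted, lies under that span.

On a further step of the class, the class's rule gives its reaction energy at ωB97M-V/def2-TZVP as the one at M06-2X/def2-TZVP less 6.8 kcal/mol, with a margin of 1.0 kcal/mol (how far the span above reaches from its median); that margin is on the change of level alone.

On this step: -74.0 kcal/mol less 6.8 kcal/mol gives -80.8 kcal/mol, where ωB97M-V/def2-TZVP gives -81.9 kcal/mol, 1.1 kcal/mol away, outside the margin.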